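The drawing is the one thing beyond dispute: `C[N:8]=[N+:6]=[N-:4].C[C:9]#[C:3]c1ccccn1>>C[n:8]1[n:6][n:4][c:3](-c2ccccn2)[c:9]1C`. What stands on the reacting atoms? A methyl group sits on N8 at one end of the azide, and N4 at the other end carries no group. On the alkyne, C9 bears a methyl group and C3 bears the pyridine ring. As drawn, from left to right, this step is a 1,3-dipolar cycloaddition of an azide to an alkyne. The bonds that must form are N8-C9 and N4-C3. The two methyl groups thus end up on neighbouring atoms of the new five-membered ring, and the pyridine ring ends up on C3 next to N4.

What should the climb cost? The forecaster reasoned that an azide would be a poor dipole and an alkyne without activation a poor dipolarophile. The pyridine ring was thought to help somewhat through conjugation with the triple bond. Substituents on both alkyne carbons should add to the demand at both forming bonds. The two methyl groups should press on each other on the way up, and the forecaster judged the pairing of N8 with C9 the less natural one. Counting from the weakly bound complex was expected to add to the barrier. And the energy of the whole step? The forecaster reasoned that trading a triple bond and a high-energy dipole for the ring would be exothermic, and it expected lost conjugation at the pyridine ring and the neighbouring methyl groups to trim this slightly.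

Before any number, one has to know what the word barrier refers to. The level is ωB97M-V/def2-TZVP//B3LYP-D3(BJ)/def2-SVP in the gas phase, the energies are given in electronic energy and a barrier is counted from the complex of the two partners, unless something else is named. How high, then, is the saddle point? The calculation gives a 27.1 kcal/mol barrier in electronic energy above the complex of the two partners at ωB97M-V/def2-TZVP//B3LYP-D3(BJ)/def2-SVP in the gas phase. The blind forecast of 28.0 kcal/mol for the barrier in electronic energy above the complex of the two partners at ωB97M-V/def2-TZVP//B3LYP-D3(BJ)/def2-SVP in the gas phase proved 0.9 kcal/mol too high, which counts as a hit.

Does that answer depend on the method chosen? Level after level on the same structures (the saddle point and the minima on both sides, from B3LYP-D3(BJ)/def2-SVP), the barrier in electronic energy above the complex of the two partners in the gas phase reads 24.1 kcal/mol at B3LYP-D3(BJ)/def2-SVP, 23.1 kcal/mol at B3LYP-D3(BJ)/6-31G(d), 24.8 kcal/mol at PBE0-D3(BJ)/def2-TZVP, 27.9 kcal/mol at ωB97X-D/6-311+G(d,p) and 27.1 kcal/mol at ωB97M-V/def2-TZVP. Each alternative can be held against the level that supplied the geometries. What does another basis set do with the same functional? With B3LYP-D3(BJ)/def2-SVP as the reference, B3LYP-D3(BJ)/6-31G(d)//B3LYP-D3(BJ)/def2-SVP moves the barrier, counted from the complex of the two partners, by no more than 1.0 kcal/mol, in electronic energy in the gas phase: the two values count as about the same. And another functional? With B3LYP-D3(BJ)/def2-SVP as the reference, PBE0-D3(BJ)/def2-TZVP//B3LYP-D3(BJ)/def2-SVP moves the barrier, counted from the complex of the two partners, by no more than 0.7 kcal/mol, in electronic energy in the gas phase: the two values count as about the same. How far does the remaining comparison go? With B3LYP-D3(BJ)/def2-SVP as the reference, ωB97X-D/6-311+G(d,p)//B3LYP-D3(BJ)/def2-SVP gives a barrier, counted from the complex of the two partners, that is 3.8 kcal/mol higher, in electronic energy in the gas phase.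

Does a surrounding continuum matter? Acetonitrile comes first, with two models. At B3LYP-D3(BJ)/def2-SVP, in electronic energy, a conductor-like polarizable continuum model of acetonitrile in place of the gas phase moves the barrier, counted from the complex of the two partners, by 0.7 kcal/mol: the two values count as about the same. At B3LYP-D3(BJ)/def2-SVP, in electronic energy, the SMD (solvation model based on density) continuum model of acetonitrile in place of the gas phase moves the barrier, counted from the complex of the two partners, by 1.0 kcal/mol: the two values count as about the same. Toluene faces the same two tests. At B3LYP-D3(BJ)/def2-SVP, in electronic energy, a conductor-like polarizable continuum model of toluene in place of the gas phase moves the barrier, counted from the complex of the two partners, by 0.3 kcal/mol: the two values count as about the same. At B3LYP-D3(BJ)/def2-SVP, in electronic energy, the SMD (solvation model based on density) continuum model of toluene in place of the gas phase moves the barrier, counted from the complex of the two partners, by 0.5 kcal/mol: the two values count as about the same.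

Where does the step lead? The path ends with a reaction energy that comes to -71.0 kcal/mol in electronic energy between the minima at the two ends of the path at B3LYP-D3(BJ)/def2-SVP in the gas phase. The triazole product stands at a reaction energy that comes to -73.4 kcal/mol in electronic energy between the minima at the two ends of the path at ωB97M-V/def2-TZVP//B3LYP-D3(BJ)/def2-SVP in the gas phase. The blind forecast of -60.0 kcal/mol for the reaction energy in electronic energy between the minima at the two ends of the path at ωB97M-V/def2-TZVP//B3LYP-D3(BJ)/def2-SVP in the gas phase proved 13.4 kcal/mol too high.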